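Student: When somebody quotes the barrier of this cycloaddition, which number do they mean?

Tutor: Look at the drawn structures before any number. The diene `[CH2:1]=[CH:4]/[CH:3]=[CH:7]/F` carries a fluorine on C7, while C1 at the other end is a plain methylene. The partner `O=C/[CH:6]=[CH:5]/Cl` carries a chlorine on C5 and an aldehyde group on C6. C1-C5 forms and C7-C6 forms, so a six-membered ring closes. C4-C3 rises to a double bond, while C1-C4, C3-C7 and C5-C6 drop to single bonds. The product is `O=C[C@H]1[C@@H](F)C=CC[C@@H]1Cl`, with the aldehyde-bearing carbon between the fluorinated and the chlorinated one.

A forecaster who saw only these structures expected the endo approach to ease the climb. It reasoned that the two halogens, each on a carbon that is making a bond, would add some cost. It thought that the lone pairs of chlorine would partly cancel what the aldehyde does for the alkene. For the reaction energy, the forecaster reasoned that trading pi bonds for sigma bonds should release much energy, and it expected three neighbouring substituents on the ring to take some of that away.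

Now a convention is needed: energies are given in electronic energy at ωB97M-V/def2-TZVP//B3LYP-D3(BJ)/def2-SVP in the gas phase, unless something else is named, and a barrier is counted from the separated molecules. For the saddle point the calculation gives a barrier in electronic energy above the separated molecules at ωB97M-V/def2-TZVP//B3LYP-D3(BJ)/def2-SVP in the gas phase that comes to 17.2 kcal/mol. The blind forecast of 19.5 kcal/mol for the barrier in electronic energy above the separated molecules at ωB97M-V/def2-TZVP//B3LYP-D3(BJ)/def2-SVP in the gas phase came out 2.3 kcal/mol too high. The product side comes with a reaction energy of -47.1 kcal/mol in electronic energy between the separate, relaxed molecules of the two sides at ωB97M-V/def2-TZVP//B3LYP-D3(BJ)/def2-SVP in the gas phase. On that quantity, the blind forecast of -33.0 kcal/mol for the reaction energy in electronic energy between the separate, relaxed molecules of the two sides at ωB97M-V/def2-TZVP//B3LYP-D3(BJ)/def2-SVP in the gas phase came out 14.1 kcal/mol too high.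

The same saddle point can be quoted in other kinds of energy. With vibrations at rest included one has a barrier in electronic energy with zero-point energy above the separated molecules at ωB97M-V/def2-TZVP//B3LYP-D3(BJ)/def2-SVP in the gas phase that comes to 19.2 kcal/mol. Next comes a barrier in enthalpy above the separated molecules at ωB97M-V/def2-TZVP//B3LYP-D3(BJ)/def2-SVP in the gas phase that comes to 18.2 kcal/mol. Then there is a barrier in free energy (harmonic, 1 atm) above the separated molecules at ωB97M-V/def2-TZVP//B3LYP-D3(BJ)/def2-SVP in the gas phase that comes to 32.4 kcal/mol. In the treatment of low modes after Grimme, the entropy of each vibration lies between that of a harmonic oscillator and that of a free rotor, nearer the rotor the softer the vibration, while zero-point energy and enthalpy stay harmonic. Treated this way, the step has a barrier in free energy (low modes after Grimme, 1 atm) above the separated molecules at ωB97M-V/def2-TZVP//B3LYP-D3(BJ)/def2-SVP in the gas phase that comes to 32.9 kcal/mol. Changing the standard state as well leaves a barrier in free energy (low modes after Grimme, 1 M) above the separated molecules at ωB97M-V/def2-TZVP//B3LYP-D3(BJ)/def2-SVP in the gas phase that comes to 31.0 kcal/mol.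

Other levels can be applied to the same geometries: keeping the structures of the saddle point and of the minima on both sides as B3LYP-D3(BJ)/def2-SVP gave them, the barrier in electronic energy above the separated molecules in the gas phase is 10.1 kcal/mol at B3LYP-D3(BJ)/def2-SVP, 20.2 kcal/mol at B3LYP/6-31G(d), 16.3 kcal/mol at M06-2X/def2-TZVP and 17.2 kcal/mol at ωB97M-V/def2-TZVP. Solvent models come at the end. For acetonitrile, going from the gas phase to the SMD (solvation model based on density) continuum model of acetonitrile at B3LYP-D3(BJ)/def2-SVP, in electronic energy, moves the barrier, counted from the separated molecules, by 0.3 kcal/mol, which counts as about the same. For toluene, going from the gas phase to the SMD (solvation model based on density) continuum model of toluene at B3LYP-D3(BJ)/def2-SVP, in electronic energy, moves the barrier, counted from the separated molecules, by 0.2 kcal/mol, which counts as about the same.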